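`C[N:5]=[N+:6]=[N-:3].COCC[C:8]#[CH:7]>>COCC[c:8]1[n:5](C)[n:6][n:3][cH:7]1`

`CC[N:5]=[N+:6]=[N-:3].COCC[C:8]#[CH:7]>>CC[n:5]1[n:6][n:3][cH:7][c:8]1CCOC`

As drawn, from left to right, either reaction is a 1,3-dipolar cycloaddition of an azide to an alkyne.

The methyl member and the ethyl member differ in a single group: the alkyl group on N5 of the azide, which is a methyl group in the methyl member and an ethyl group in the ethyl member. The azide is therefore methyl azide in the one reaction and ethyl azide in the other. In each, three nitrogen atoms form the chain N5, N6, N3, with a formal positive charge on N6 and a formal negative charge on N3. The alkyne is the same in both members: a terminal alkyne with the triple bond C8-C7, a hydrogen atom on C7, and on C8 a two-carbon chain that ends in a methoxy group. Two new bonds form, N5-C8 and N3-C7, and no bond is drawn as breaking. The changed group sits directly on N5, an atom that gains a bond, and it stays there in the product. Each product is a triazole, a five-membered ring of N5, N6, N3, C7 and C8, with the alkyl group on N5, the methoxy-bearing chain on C8 and a hydrogen atom on C7.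

All barriers here are electronic energies from one level, B3LYP-D3(BJ)/def2-SVP; either member's barrier starts from the separated molecules; both media use one set of geometries, optimised in the gas phase; two barriers that lie 1.0 kcal/mol or less apart count as too close to call. The barriers in the gas phase are 15.9 kcal/mol for the methyl member and 14.4 kcal/mol for the ethyl member; the gap is 1.5 kcal/mol, and the lower barrier is the ethyl member's. In a conductor-like polarizable continuum model of acetonitrile, the methyl member has a barrier of 17.5 kcal/mol and the ethyl member one of 16.0 kcal/mol, a gap of 1.5 kcal/mol with the ethyl member as the lower. Set against the gas phase, the conductor-like model of acetonitrile moves the methyl member's barrier by +1.6 kcal/mol and the ethyl member's by +1.6 kcal/mol; the gap, the ethyl member's barrier less the methyl member's, stays at -1.5 kcal/mol: unchanged to the tenth. Among 510 counted pairs that 385 reactions of the class form, by size, the median move is 1.9 kcal/mol for a barrier and 0.3 kcal/mol for a gap, and eight gaps of ten move by 0.9 kcal/mol or less; among the 267 pairs with a called gap in the gas phase the order is the same in the conductor-like model of acetonitrile for 222, the other way round for none and too close to call for 45; the count takes in this pair too. As for a further pair of this class, the gap in the conductor-like model of acetonitrile is estimated as the gap in the gas phase, plus or minus 0.9 kcal/mol in eight cases of ten; a single barrier is another matter: its median move, 1.9 kcal/mol, is at least twice the gap's, 0.3 kcal/mol; these numbers leave aside how near the continuum model comes to the truth. For this pair the gap's move is 0.0 kcal/mol: within the 0.9 kcal/mol that covers eight cases of ten; the pair's order holds: the ethyl member has the lower barrier in the gas phase and in the conductor-like model of acetonitrile.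

How often such an estimate holds was counted on some computed cases of the class; for further cases it may hold less often.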